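As drawn in `CCC[C@H](C)[CH:2]=[O+:1][BH-:9](C)C>>CCC[C@H](C)[CH2:2][O:1][B:9](C)C`, the carbon C2 carries one hydrogen and a saturated stereocentre, which bears a methyl group, a propyl chain and a hydrogen, while the boron B9 carries two methyl groups and the hydrogen H9. The species on the left is the Lewis adduct of an aldehyde and dimethylborane. Its carbonyl oxygen O1 is double-bonded to the formyl carbon C2 and singly bonded to B9, with a formal positive charge on O1 and a formal negative charge on B9. The reaction is a hydride shift across the oxygen: H9 passes from boron to carbon, the B9-H9 bond breaks and the H9-C2 bond forms. In the same step, C2-O1 drops to a single bond. The species on the right is a neutral molecule in which the formal charges are gone. Its new bond is H9-C2, and C2 now bears two hydrogens. O1 is singly bonded to both C2 and B9, and B9 is now three-coordinate.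

This reaction's class has a card (the numbers of one class's reactions, counted together), which rests on 37 reactions of our own computing; each is, as drawn, a hydride shift from boron to carbon in the Lewis adduct of a borane and a carbonyl compound; without exception they start from the adduct of an aldehyde whose formyl group stands on a saturated carbon, and borane or dimethylborane, and have their barrier counted from that adduct, not from the free reactants. Energies are electronic energies at ωB97M-V/def2-TZVP//B3LYP-D3(BJ)/def2-SVP in the gas phase; a barrier counts from the minimum at the reactant end of the path. Eight of ten barriers of the card lie between 11.0 kcal/mol and 14.1 kcal/mol; the median is 13.3 kcal/mol. Estimating each member by the median of all the others gives a mean absolute error of 0.9 kcal/mol, and 86% of the members come out within two kcal/mol. Estimated from the other members alone, this reaction's barrier is 13.3 kcal/mol. 10.6 kcal/mol is the barrier from this reaction's own calculation. The range of eight in ten of the card's barriers has this one under its lower end. The estimate came out 2.7 kcal/mol too high, a miss larger than the card's mean error of 0.9 kcal/mol. At the saddle point, the card has H9-C2 between 1.94 Å and 2.12 Å in eight of ten reactions and estimates 2.08 Å; calculated: 1.94 Å; the card has B9-H9 between 1.24 Å and 1.26 Å in eight of ten reactions and estimates 1.24 Å; calculated: 1.26 Å.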